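Begin with me at the reactant end of the path, where no bond has started to change yet. The step as drawn is `Cl[C:1]#[N+:8][O-:6].C[C:3]1=[CH:5]CCC1=O>>C[C@:3]12C(=O)CC[C@H:5]1[C:1](Cl)=[N:8][O:6]2`. The step drawn here, read from left to right, is a 1,3-dipolar cycloaddition of a nitrile oxide to an alkene.

What do you have on the left? Two separate molecules. The nitrile oxide is `[O-:6][N+:8]#[C:1]Cl`, a chain of C1, N8 and O6 with a chlorine on C1. A triple bond joins C1 to N8, N8 bears the formal positive charge, and O6 bears the formal negative charge. The alkene is `C[C:3]1=[CH:5]CCC1=O`, a cyclopentenone, with its double bond between C3 and C5.

What sits at those two alkene carbons? C3 bears a methyl group and is joined directly to the carbonyl carbon of the ring. C5 bears one hydrogen and is joined to a ring methylene. The two ends of the double bond are therefore different, and you need to know which way round the partners join.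

The labels tell you that. C1-C5 forms, which links the chlorine-bearing carbon to the alkene carbon with the hydrogen. O6-C3 forms, which links the oxygen to the alkene carbon with the methyl group. Those are the two new bonds, and no bond breaks outright. C1-N8 drops to a double bond, and C5-C3 drops to a single bond. O6-N8 is drawn as a single bond on both sides of the arrow.

What stands at the right-hand end? One molecule, `C[C@@:3]12[O:6][N:8]=[C:1](Cl)[C@@H:5]1CCC2=O`, with no formal charges and two rings that share the bond between C3 and C5. C3 now carries the methyl group, the carbonyl carbon, O6 and C5. C5 carries its hydrogen, the ring methylene, C1 and C3. C1 keeps its chlorine, and the ketone group still stands beside C3.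

Between the two ends lies the saddle point, where the reacting atoms C1, N8, O6, C3 and C5 form a ring of five atoms.

Energies are electronic, at B3LYP-D3(BJ)/def2-SVP in the gas phase, counted from the complex of the two partners; how far a bond has come means the share made of its change in Wiberg bond order between the path's two ends. The barrier comes to 9.2 kcal/mol, the reaction energy to -42.5 kcal/mol. The saddle point has C1-C5 at 2.24 Å (bond order 0.26) and O6-C3 at 2.52 Å (bond order 0.14). On the mean the two forming bonds have come 21% of their way at the saddle point; the 1,461 steps of its class computed alike show a median of 26%, eight of ten between 21% and 31%: this step lies at the lower edge of that span, within a point of its end. Cut in two at their median reaction energy, -34.6 kcal/mol, these steps part so: the more downhill half has its saddle points at a median of 24%, the other half at 29%: in this class the bonds have come less far at the saddle points of the more downhill steps; this step is of the more downhill half. Three classes computed alike, in the order of their median reaction energies, each with that median and with the median of how far the bonds have come at its saddle points: this step's own class, 1,461 steps: -34.6 kcal/mol, 26%; 342 steps of the kind a [2+2] cycloaddition of a ketene with a carbonyl compound to a beta-lactone: -30.7 kcal/mol, 34%; 58 steps of the kind a 1,5-electrocyclisation of a vinyldiazo compound to a 3H-pyrazole: -2.4 kcal/mol, 41%. In this step's class the bonds have come within 5 points of the class's median in eight of ten or more of the steps: so much to allow for on a next step of the class; less far the more downhill that next step is. For steps of this kind the more reliable ωB97M-V/def2-TZVP puts the reaction energy about 10 kcal/mol lower than B3LYP-D3(BJ)/def2-SVP does, which would make it about -52 kcal/mol for this step. At ωB97M-V/def2-TZVP the median reaction energy for this step's class would be about -45 kcal/mol in place of -34.6 kcal/mol. At ωB97M-V/def2-TZVP the median reaction energy for the 1,5-electrocyclisation of a vinyldiazo compound to a 3H-pyrazole would be about -9 kcal/mol in place of -2.4 kcal/mol.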